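`C[C:9]#[N+:1][CH2-:5].COC[C:3]#[CH:7]>>COC[C:3]1=[CH:7][C:9](C)=[N:1][CH2:5]1`

`[CH:9]#[N+:1][CH2-:5].COC[C:3]#[CH:7]>>COC[C:3]1=[CH:7][CH:9]=[N:1][CH2:5]1`

As drawn, from left to right, either reaction is a 1,3-dipolar cycloaddition of a nitrile ylide to an alkyne.

One group separates the two: the methyl member carries a methyl group on C9, where the hydrogen member carries a hydrogen, and C9 is an atom that gains a bond in the reaction. C9 is the ylide carbon bonded to N1, and N1 is bonded in turn to the methylene end, C5. The alkyne partner is common to both: a terminal alkyne whose C7 bears hydrogen and whose C3 bears a methoxymethyl group. In both reactions two bonds form, C9-C7 and C5-C3, and no bond breaks as drawn. C7-C3, a triple bond in the alkyne, is a double bond in the product. Each product is a five-membered ring of four carbons and one nitrogen. Its ring atoms run C3, C7, C9, N1, C5, and C9 is doubly bonded to N1.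

The numbers compared are electronic energies at B3LYP-D3(BJ)/def2-SVP; the two barriers have the same kind of zero: the separated molecules; the energies in both media rest on the geometries optimised in the gas phase; a gap is called only where it is larger than 1.0 kcal/mol.

In the gas phase the calculation gives 3.9 kcal/mol for the methyl member and 5.4 kcal/mol for the hydrogen member; the methyl member's is the lower by 1.5 kcal/mol.

The barriers in a conductor-like polarizable continuum model of acetonitrile are 5.0 kcal/mol for the methyl member and 7.1 kcal/mol for the hydrogen member, a gap of 2.1 kcal/mol with the methyl member as the lower.

Going from the gas phase to the conductor-like model of acetonitrile, the barrier of the methyl member moves by +1.1 kcal/mol, that of the hydrogen member by +1.7 kcal/mol; the gap, the hydrogen member's barrier less the methyl member's, goes from +1.5 kcal/mol to +2.1 kcal/mol: a move of 0.6 kcal/mol.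

With 242 pairs of 245 reactions of this class counted, the same change of medium moves a barrier by 1.8 kcal/mol in the median and a pair's gap by 0.4 kcal/mol, sizes without sign; eight of ten gaps move by 0.8 kcal/mol or less; of the 167 pairs with a called gap in the gas phase the order is the same in the conductor-like model of acetonitrile for 154, the other way round for none and too close to call for 13; this pair is one of those counted.

As for a further pair of this class, the gap in the conductor-like model of acetonitrile is usually found within 0.8 kcal/mol of the gap in the gas phase; against a gap's 0.4 kcal/mol, a barrier's own median move is 1.8 kcal/mol: twice as much or more; the 0.8 kcal/mol comes from the spread of the gaps' moves and says nothing of the error of the continuum model.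

Worked on this pair: a move of 0.6 kcal/mol, within the allowance of 0.8 kcal/mol; the pair's order holds: the methyl member has the lower barrier in the gas phase and in the conductor-like model of acetonitrile.

How often such an estimate holds was counted on some computed cases of the class; for further cases it may hold less often.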